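The question is how high the barrier of the step below is, and how long the two changing bonds are at its transition state. A forecaster could see the structures, the bonds that change, the level, the medium and what was asked, but it could see none of the calculated numbers.

As drawn, the reaction is `c1cc(-n2cc(nn2)Cn2cnc3[c:2](nc(nc23)N)[Cl:6])c2ccccc2n1.c1ccc[n-:8]1>>c1cc(c2c(n1)cccc2)-n1nnc(Cn2cnc3c2nc(N)n[c:2]3-[n:8]2cccc2)c1.[Cl-:6]`. As drawn, the step is an attack of an anionic nucleophile on a halogen-bearing aromatic carbon. The pyrrolide carries its formal charge on N8. C2 bears Cl6 in the substrate and N8 in the product, so C2-N8 forms and C2-Cl6 breaks.

The forecaster reasoned that negative charge from the incoming anion could spread onto the ring nitrogens, and that this should activate C2. It thought the amino group would work against this. The forecaster judged the triazole and quinoline groups too remote to offset that donation. It considered pyrrolide only a moderate nucleophile and chloride a good leaving group. Any addition intermediate should be shallow or absent. The forecaster pictured one transition state with a partly tetrahedral C2, and it expected the nucleophile to be well bound there while the carbon-chlorine bond would be stretched. It reasoned that the anion would bind to the substrate beforehand, and that it would have to give up some of this binding to reach C2. The forecaster concluded with a figure for the barrier and a distance for each of the two changing bonds.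

The origin of coordinates and energies is OrbMol v2 (a neural network potential). The scale is gas-phase electronic energy, from the two partners' complex. Overall, the computation returns a -40.9 kcal/mol reaction energy, from one end of the path to the other, the products lying together as one complex. The climb comes out as a barrier of 11.1 kcal/mol. The blind forecast of 14.0 kcal/mol for the barrier turned out 2.9 kcal/mol too high. The barrier counts from a single arrangement and conformer of the partners, and a lower one is not ruled out.

Now the geometry. Wiberg bond orders and charges are those of GFN2-xTB. The optimised saddle point carries C2-N8 with a bond order of 0.33 in the transition state and C2-Cl6 with a bond order of 0.94. On the bond that forms, the product has a C2-N8 distance of 1.40 Å at the path's product end, and the saddle point has C2-N8 measuring 2.08 Å in the transition structure. The forecast of 1.85 Å for C2-N8 ended up 0.23 Å too short. Turning to the bond that breaks, the reactant side shows a C2-Cl6 distance of 1.73 Å at the reactant end of the path, and the saddle point shows C2-Cl6 at 1.75 Å at the saddle point. The forecast of 2.05 Å for C2-Cl6 came out 0.30 Å too long. The potential imitates ωB97M-V in def2-TZVPD. To match DFT on similar steps, the energy of the saddle point was lowered by three tenths of a kcal/mol.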